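`c1ccc([C@H:4]([F:8])[CH2:3][SiH3:9])nc1>>[F:8][SiH3:9].c1ccc([CH:4]=[CH2:3])nc1`

`CC(C)(C)[C@@H:4]([F:8])[CH2:3][SiH3:9]>>CC(C)(C)[CH:4]=[CH2:3].[F:8][SiH3:9]`

The two reactions shown share their class: either one, taken from left to right as drawn, is a four-centre beta-elimination of a 2-substituted ethylsilane.

One group differs between the two structures: C4 bears a 2-pyridyl ring in the 2-pyridyl member and a tert-butyl group in the tert-butyl member. The ring is joined to C4 through the ring carbon next to its nitrogen, the tert-butyl group through its central carbon. For both members, the left-hand side is a single molecule built on a two-carbon chain: C3 carries the silyl group through Si9, and C4 carries F8, one hydrogen and the varied group. The right-hand side is two molecules: fluorosilane and an alkene. Si9-F8 is new on the right-hand side, and C3-C4 rises to a double bond. Si9-C3 and C4-F8 are gone. The stereocentre drawn at C4 on the left-hand side is gone as well. On the left-hand side the varied group stands directly on C4, one of the atoms whose bonds change, with C3 between C4 and Si9. On the right-hand side it stands on the same atom, now an alkene carbon.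

Gas phase and electronic energy are common to the four reaction energies; reaction energies are ranked with their signs, the more negative being the lower, and not ranked at 1.0 kcal/mol or less apart; at neither level is a structure relaxed again: reactants and products stand as optimised at B3LYP-D3(BJ)/def2-SVP; either member's reaction energy is a difference between the separate, relaxed molecules of the two sides: right-hand side less left-hand side.

Taken at M06-2X/def2-TZVP, the reaction energy is -15.1 kcal/mol in the 2-pyridyl member's case and -13.2 kcal/mol in the tert-butyl member's: a difference of 1.9 kcal/mol, and the 2-pyridyl member lies lower.

At ωB97M-V/def2-TZVP the reaction energy of the 2-pyridyl member is -12.8 kcal/mol and that of the tert-butyl member -11.4 kcal/mol; the two differ by 1.4 kcal/mol, with the 2-pyridyl member the lower.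

Run the tert-butyl member's reaction forwards and the 2-pyridyl member's backwards, on paper: the energy of that exchange is the tert-butyl member's reaction energy less the 2-pyridyl member's.

The shifts from M06-2X/def2-TZVP to ωB97M-V/def2-TZVP are +2.3 kcal/mol (the 2-pyridyl member) and +1.8 kcal/mol (the tert-butyl member); with its sign, the difference is +1.9 kcal/mol before and +1.4 kcal/mol after the change, 0.5 kcal/mol apart.

From 130 reactions of this class 173 pairs were formed and counted: the median shift of a reaction energy is 1.3 kcal/mol in size, the median change of a difference 0.3 kcal/mol; eight in ten differences change by 0.6 kcal/mol or less; a lower member is named at M06-2X/def2-TZVP in 128 pairs; at ωB97M-V/def2-TZVP that member stays lower in 126, gives way in none, and the call is too close in 2; that count includes this pair.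

If the pair is a new one of this class, the difference at M06-2X/def2-TZVP serves as the estimate at ωB97M-V/def2-TZVP, to within 0.6 kcal/mol eight times out of ten; of the 128 ranked pairs the ranking survives in 126; single reaction energies are shifted at least twice as much, 1.3 kcal/mol against 0.3 kcal/mol in the median; the accuracy of either level is not what these counts test.

For this pair the rule is off by 0.5 kcal/mol, a miss within the 0.6 kcal/mol that covers eight pairs in ten; the ranking is the same both times: the 2-pyridyl member lies lower at M06-2X/def2-TZVP and at ωB97M-V/def2-TZVP.

How often such an estimate holds was counted on some computed cases of the class; for further cases it may hold less often.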